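`CO[B:7](OC)[CH2:1][C:2]#[CH:4].CC(C)[CH:3]=[O:8]`

On the boron atom B7 of `CO[B:7](OC)[CH2:1][C:2]#[CH:4]` sit two methoxy groups and the methylene carbon C1, and C1 is joined to C2, the inner carbon of a terminal triple bond whose far end is C4. The aldehyde `CC(C)[CH:3]=[O:8]` carries an isopropyl group on its carbonyl carbon C3, with O8 as the carbonyl oxygen. The reaction as drawn is `CO[B:7](OC)[CH2:1][C:2]#[CH:4].CC(C)[CH:3]=[O:8]>>CO[B:7](OC)[O:8][C@@H:3](C(C)C)[CH:4]=[C:2]=[CH2:1]`.

The step drawn here, read from left to right, is a propargylboration of an aldehyde, in which the far end of the triple bond takes the carbonyl carbon over a ring of six.

The drawn bonds that change are three: C4-C3 and B7-O8 form, and C1-B7 breaks. In the product as drawn, C1, C2 and C4 stand as an allene, C3-O8 has dropped from a double to a single bond, and C3 keeps its isopropyl group.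

The forecaster reasoned that the closed array would carry all three changes through a single transition state and that the path would run in one stage. The forecaster expected B7-O8 to change before C4-C3. It argued that the new contact to boron would polarize the aldehyde and would build the electrophilicity at C3 that C4 would need. The forecaster thought that the methoxy groups would soften the boron as a Lewis acid but that it would still reach for the oxygen. The forecaster judged that the transition state would be central. It pictured a carbon-carbon distance that would still be long at that point and a C1-B7 bond that would only be stretched. It expected the rearrangement of the alkyne into an allene to add to the barrier, and it expected the isopropyl group on C3 to add as well.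

Now the path itself, from the reactant end onward. Unless something else is named, an energy here is an electronic energy at B3LYP-D3(BJ)/def2-SVP in the gas phase, and a barrier is counted from the complex of the two partners. Bond orders are Wiberg bond orders in the IAO basis and charges are IAO charges.

The bonds to watch are C4-C3, B7-O8 and C1-B7: at 24% of the stretch of the path in which the bonds change the electronic energy at B3LYP-D3(BJ)/def2-SVP in the gas phase is 5.5 kcal/mol above the complex of the two partners, with C4-C3 at 2.88 Å (bond order 0.04), B7-O8 at 1.90 Å (0.34), C1-B7 at 1.63 Å (0.86).

Where does the transition state lie? The transition state lies at 59% of the stretch of the path in which the bonds change. The blind forecast that the transition state would be central does not hold: judged by how far the bond changes have come, the transition state is early.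

How high is the transition state? The computed climb comes out as a barrier of 12.9 kcal/mol in electronic energy above the complex of the two partners at ωB97M-V/def2-TZVP//B3LYP-D3(BJ)/def2-SVP in the gas phase, beside a barrier of 10.3 kcal/mol in electronic energy above the complex of the two partners at B3LYP-D3(BJ)/def2-SVP in the gas phase. The blind forecast of 17.0 kcal/mol for the barrier in electronic energy above the complex of the two partners at B3LYP-D3(BJ)/def2-SVP in the gas phase came out 6.7 kcal/mol too high.

Do the bonds change together or one after the other? Along the path C1-B7 lags behind B7-O8. B7-O8 is half changed at 48% of the stretch of the path in which the bonds change, and C1-B7 is half changed at 71% of that stretch. As to the sequence of the two forming bonds, the blind forecast that B7-O8 would change before C4-C3 along the path has the numbers leaning its way: they put B7-O8 ahead, though not by enough on every measure for a firm call. The forecast that the path would run in one stage holds: the path runs in one stage.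

The same three bonds come up once more: at 100% of the stretch of the path in which the bonds change the electronic energy at B3LYP-D3(BJ)/def2-SVP in the gas phase is 22.0 kcal/mol below the complex of the two partners, with C4-C3 at 1.54 Å (bond order 0.94), B7-O8 at 1.38 Å (1.06), C1-B7 at 2.40 Å (0.09).

The point at 100% of that stretch is not the path's end: its energy stands 17.2 kcal/mol above the minimum at the product end of the path. The calculation gives a reaction energy of -39.2 kcal/mol in electronic energy between the minima at the two ends of the path at B3LYP-D3(BJ)/def2-SVP in the gas phase.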